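`CC/[C:6](C)=[S+:4]/[O-:7].COC(=O)[CH:3]=[CH2:5]`

An ethyl group and a methyl group sit on C6 of the sulfine `CC/[C:6](C)=[S+:4]/[O-:7]`, and C6 carries no hydrogen; a methyl ester group sits on C3 of methyl acrylate `[CH2:5]=[CH:3]C(=O)OC`, and C5 is the unsubstituted methylene end of that alkene. The reaction as drawn is `CC/[C:6](C)=[S+:4]/[O-:7].COC(=O)[CH:3]=[CH2:5]>>CC[C@@:6]1(C)[S:4][O:7][C@@H:3](C(=O)OC)[CH2:5]1`. As drawn, from left to right, this step is a 1,3-dipolar cycloaddition of a sulfine (a thiocarbonyl oxide) to an alkene. In the sulfine, C6 is joined to S4 by a double bond, and S4 bears O7. The drawing places a formal positive charge on S4 and a formal negative charge on O7, so C6, S4 and O7 make up the three-atom dipole. In the alkene, C3 and C5 are joined by a double bond, and C3 bears one hydrogen as well as the carbonyl carbon of the ester group. Two bonds form: C6-C5 joins the disubstituted carbon of the sulfine to the methylene end of the alkene, and O7-C3 joins the oxygen of the sulfine to the carbon that bears the ester group. C6-S4 drops to a single bond, and C5-C3 drops to a single bond. S4-O7 is drawn as a single bond on both sides of the arrow. At the saddle point the reacting atoms form a ring of five atoms, and the transition state is endo, with the ester carbonyl group s-cis to the reacting C5-C3 double bond. The product `CC[C@:6]1(C)[CH2:5][C@H:3](C(=O)OC)[O:7][S:4]1` holds a saturated five-membered ring with sulfur and oxygen as neighbours and no formal charges; C6 now bears the ethyl and methyl groups within that ring, and C3 bears the ester group, one hydrogen and the ring oxygen. Barriers from the separated molecules, in electronic energy, in the gas phase, on geometries optimised at B3LYP-D3(BJ)/def2-SVP. At M06-2X/def2-TZVP this step's barrier is 18.7 kcal/mol, at ωB97M-V/def2-TZVP 18.8 kcal/mol: a move by +0.1 kcal/mol. In its class, 423 steps computed alike, the same change comes to +0.3 kcal/mol in the median and to between -0.3 kcal/mol and +0.8 kcal/mol in eight of ten: this step lies inside that span. The class's median move, +0.3 kcal/mol, is small: what counts on a next step of this class computed alike is the allowance: the barrier at M06-2X/def2-TZVP with the median added came within 0.6 kcal/mol of the barrier at ωB97M-V/def2-TZVP in eight of ten or more of these steps. This step's own sum, 19.0 kcal/mol, misses its barrier at ωB97M-V/def2-TZVP by 0.2 kcal/mol: within the allowance.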